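In `C[Si](C)(C)C[C:4]#[N+:5][N-:6][C:8](C)=[O:7]>>C[Si](C)(C)C[c:4]1[o:7][c:8](C)[n:6][n:5]1`, the groups beside the reacting atoms C4 and O7 can be read off the drawing. C4 stands at one end of an open chain and carries a methylene group, which bears a trimethylsilyl group. O7 is the carbonyl oxygen of an acetyl group at the other end of the chain: it is double-bonded to C8, and C8 carries a methyl group and is joined to N6. Between these ends lie N5 and N6. C4-N5 is drawn as a triple bond, N5 has a formal positive charge, and N6 has a formal negative charge. The reaction takes place within this one molecule, and no second partner enters. C4-O7 forms and closes a ring through N5, N6 and C8, and no bond breaks. In the same step, C8-O7 drops to a single bond, N6-C8 rises to a double bond, and C4-N5 drops to a double bond. The product is a neutral molecule with a new ring of five atoms.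

For this reaction's class there is a card (a summary in numbers, counted over reactions of one class), made from 30 reactions that we computed ourselves; as drawn, each is a ring closure of an N-acyl nitrile imine to a 1,3,4-oxadiazole; they all start from a nitrile imine whose nitrile carbon bears a carbon group and whose end nitrogen bears an acyl group, an alkoxycarbonyl group or a carbonyl group with a group bound through sulfur. The level is ωB97M-V/def2-TZVP//B3LYP-D3(BJ)/def2-SVP in the gas phase, the energies are electronic, and a barrier counts from the minimum at the reactant end of the path. The card's barriers: median 4.9 kcal/mol; eight in ten from 4.3 kcal/mol to 5.7 kcal/mol. The card's test on itself: each member is left out in turn and given the median of the others; the mean absolute error is 0.6 kcal/mol, and 93% of the estimates lie within two kcal/mol. Estimated from the other members alone, this reaction's barrier is 4.9 kcal/mol. Calculated, this reaction's barrier is 4.1 kcal/mol. This barrier lies under the lower end of the span in which eight of ten of the card's barriers lie. The estimate came out 0.8 kcal/mol too high, a miss larger than the card's mean error of 0.6 kcal/mol. At the saddle point, for C4-O7 the card's middle eight tenths run from 2.26 Å to 2.33 Å, the card's estimate is 2.32 Å, the calculated length 2.27 Å.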